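`C[C:7]#[N+:5][N-:6]/[C:4](C)=[C:9](/C1OCCO1)[CH3:3]`

Study notes, reading the drawing. C7 carries a methyl group and is triply bonded to N5, with a formal plus on N5 and a formal minus on N6. C3 is a methyl carbon on C9, and H3 is one of its three hydrogens. C9 also bears a dioxolane ring, attached through the ring carbon between the two oxygens, and is doubly bonded to C4. C4 has a methyl group of its own and is attached to N6. The dioxolane is a five-membered ring.

The reaction as drawn: `C[C:7]#[N+:5][N-:6]/[C:4](C)=[C:9](/C1OCCO1)[CH3:3]>>C/[CH:7]=[N:5]/[N:6]=[C:4](/C)[C:9](C1OCCO1)=[CH2:3]`.

As drawn, from left to right, this step is a [1,6] shift of hydrogen from a methyl group, cis to the dipole on the far carbon of the vinyl group, to the nitrile carbon of an N-vinyl nitrile imine, giving an azine.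

This shift is one of two rival steps of this nitrile imine, and this calculation does not show it to beat the other, ring closure to a 4H-pyrazole.

The left side is the nitrile imine, with its vinyl group on N6. The right side is the azine, free of formal charges, with C3 as a methylene end. H3-C7 is the new bond and H3-C3 breaks: H3 passes from C3 to C7, and C7 ends up with the former H3 and its methyl group. C3-C9 rises to a double bond. C4-N6 rises to a double bond. C9-C4 drops to a single bond. N5-C7, triple on the left, is double on the right. Along the product's chain of six atoms, from C3 through C9, C4, N6 and N5 to C7, double and single bonds alternate.

The energies are electronic, in the gas phase; by reaction energy is meant the difference between the reactant and the product, each at its lowest located minimum; the geometries come from B3LYP-D3(BJ)/def2-SVP and stay the same at both levels.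

This step's reaction energy reads -23.9 kcal/mol at M06-2X/def2-TZVP and -27.8 kcal/mol at ωB97M-V/def2-TZVP, a shift of -3.9 kcal/mol.

Among the 99 steps counted for this class, the shift has a median of -3.7 kcal/mol, eight of ten from -5.1 kcal/mol to -2.9 kcal/mol; this step, one of those counted, lies inside that span.

On a further step of the class, the reaction energy at ωB97M-V/def2-TZVP is estimated as the one at M06-2X/def2-TZVP less 3.7 kcal/mol; 1.4 kcal/mol is the margin, that span's farthest reach from its median; what the margin covers is the shift's spread among the counted steps, not the error of either level.

Worked on this step, -23.9 kcal/mol less 3.7 kcal/mol makes -27.6 kcal/mol; the calculation at ωB97M-V/def2-TZVP has -27.8 kcal/mol; the difference, 0.2 kcal/mol, is inside the margin; without the median shift the two values lie 3.9 kcal/mol apart.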